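Given `CC(=O)O[C:9]([CH:1]=[CH2:4])=[CH2:2].N#C[C:7]#[CH:6]>>CC(=O)O[C:9]1=[CH:1][CH2:4][CH:6]=[C:7](C#N)[CH2:2]1`, the forecaster thought of a ring closing across the two ends of a diene.

The step drawn here, read from left to right, is a Diels-Alder reaction with an alkyne as the dienophile.

Partner A is `[CH2:4]=[CH:1][C:9](=[CH2:2])OC(C)=O`, which bears C1, C2, C4 and C9, and partner B is `[CH:6]#[C:7]C#N`, which bears C6 and C7.

Start with what the drawing alone gives. Partner A carries its acetoxy group on C9, an inner carbon of the diene, and C1 is the other inner carbon, with one hydrogen on it. The two ends of the diene are the methylene carbons C2 and C4. Partner B carries a cyano group on C7 and a single hydrogen on C6. Two bonds form: C4-C6 and C2-C7. That closes a ring of six carbons, which runs C9, C1, C4, C6, C7, C2 and back to C9. In the same step C1-C9 rises to a double bond, C4-C1 and C9-C2 drop to single bonds, and the triple bond C6-C7 drops to a double bond. The product therefore has two double bonds in its ring, C1-C9 and C6-C7, with a methylene carbon on each side between them. The acetoxy group stays on C9 and the cyano group stays on C7.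

The forecaster reasoned that the acetoxy group would raise the highest occupied orbital of partner A. It reasoned that the cyano group would lower the lowest unoccupied orbital of partner B. It concluded that this pairing should keep the barrier down. The forecaster argued that the acetoxy group would push density toward C2 and that the cyano group would make C6 the electrophilic site. It inferred that C4-C6 should be the shorter of the two new bonds at the transition state and that C2-C7 should be the longer. The forecaster expected an early transition state with both partners still near their starting shapes.

Now the climb itself. Unless the sentence names something else, read every energy as electronic energy at ωB97M-V/def2-TZVP on geometries from B3LYP-D3(BJ)/def2-SVP in the gas phase and every barrier as measured from the separated molecules. One set of structures, the saddle point and the minima on both sides as optimised at B3LYP-D3(BJ)/def2-SVP, gives a barrier in electronic energy above the separated molecules in the gas phase of 13.7 kcal/mol at B3LYP-D3(BJ)/def2-SVP, 19.8 kcal/mol at B3LYP/6-31G(d), 12.0 kcal/mol at B3LYP-D3(BJ)/6-31G(d), 12.8 kcal/mol at PBE0-D3(BJ)/def2-TZVP and 18.6 kcal/mol at ωB97M-V/def2-TZVP. The blind forecast of 17.0 kcal/mol for the barrier in electronic energy above the separated molecules at ωB97M-V/def2-TZVP//B3LYP-D3(BJ)/def2-SVP in the gas phase was 1.6 kcal/mol too low, which counts as a hit.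

On the other side of the barrier, the calculation has a reaction energy of -70.0 kcal/mol at ωB97M-V/def2-TZVP//B3LYP-D3(BJ)/def2-SVP in the gas phase, in electronic energy, between the separate, relaxed molecules of the two sides. As for the course of the path, the path runs in one stage.

Next, the medium, which matters to anyone choosing a solvent. At B3LYP-D3(BJ)/def2-SVP, in electronic energy, the SMD (solvation model based on density) continuum model of acetonitrile in place of the gas phase lowers the barrier, counted from the separated molecules, by 2.7 kcal/mol. For the second solvent, at B3LYP-D3(BJ)/def2-SVP, in electronic energy, the SMD (solvation model based on density) continuum model of toluene in place of the gas phase lowers the barrier, counted from the separated molecules, by 1.3 kcal/mol.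

Back to the two new bonds, and to the finished ring as a yardstick for them. The ring carries C4-C6 at 1.50 Å at the product end of the path and C2-C7 at 1.51 Å.

Turning to the saddle point, the optimised structure has C4-C6 at 2.13 Å at the transition state. The forecast of 2.18 Å for C4-C6 was 0.05 Å too long, which counts as a hit. The other new bond comes in with C2-C7 at 2.50 Å. The forecast of 2.38 Å for C2-C7 was 0.12 Å too short, which counts as a hit.

What does it take to bring the two partners into that shape? The electronic distortion energy of partner B at B3LYP-D3(BJ)/def2-SVP in the gas phase, 11.3 kcal/mol, is smaller than that of partner A, 15.7 kcal/mol. Against that cost stands an electronic interaction energy of -13.4 kcal/mol between the two distorted partners at the transition state at B3LYP-D3(BJ)/def2-SVP in the gas phase.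

The frontier orbitals of the separate molecules come next. Partner A has the HOMO of partner A at -6.5 eV at B3LYP-D3(BJ)/def2-SVP and the LUMO of partner A at -1.1 eV at B3LYP-D3(BJ)/def2-SVP. Partner B has the HOMO of partner B at -8.6 eV at B3LYP-D3(BJ)/def2-SVP and the LUMO of partner B at -1.7 eV at B3LYP-D3(BJ)/def2-SVP. The gap from the HOMO of partner B to the LUMO of partner A at B3LYP-D3(BJ)/def2-SVP, 7.5 eV, is larger than the gap from the HOMO of partner A to the LUMO of partner B at B3LYP-D3(BJ)/def2-SVP, 4.8 eV.

For the electrons at the saddle point, a word on the yardstick: the bond orders are of Wiberg's kind, in the IAO basis and the charges are IAO charges, at B3LYP-D3(BJ)/def2-SVP. Between the molecules, partner A has given up 0.13 e of charge at the transition state, and partner B has taken up 0.13 e of charge at the transition state.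

The bonds of the old diene come in with a C1-C9 bond order of 1.27 at the transition state, a C4-C1 bond order of 1.53 and a C9-C2 bond order of 1.59. The bond between the two alkyne carbons stands at a C6-C7 bond order of 2.39.

That leaves the two new bonds. The bond order of C4-C6 at the transition state, 0.37, is larger than that of C2-C7, 0.20. C4-C6 stands at 36% of its change in bond order at the transition state, and C2-C7 stands at 20% of its change in bond order. The two forming bonds have made 28% of their change in bond order on average, alongside a synchronicity of 0.73 at the transition state. The blind forecast that the transition state would be early holds: the transition state is early.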